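Step to keep in mind: `C(CO[C@]([NH+:4]1CCCC1)(c1c(NCc2ccncc2)nc(SC)nc1SCc1ccccc1)[O-:10])(F)(F)F.c1cc[c:3]([nH:7]c1)=[O:8]>>S(C)c1nc(c(c(SCc2ccccc2)n1)[C@](OCC(F)(F)F)([N:4]1CCCC1)[OH:10])NCc1ccncc1.c1c[c:3]([n:7]cc1)[OH:8]`.

The forecaster's first thought was that the pyridone should bridge the two charged centres. It pictured H7 pointing at O10 and O8 accepting H4 from N4.

As drawn, the step is a proton relay through 2-pyridone which converts a zwitterionic tetrahedral adduct into the neutral one.

Reading the drawing: in the substrate O10 carries the negative charge and N4 the positive one, with H4 bonded to N4. In the pyridone H7 is bonded to N7, and O8 is double-bonded to C3. Two bonds form, O10-H7 and H4-O8, and two break, N4-H4 and N7-H7. O8-C3 turns into a single bond in the drawn product.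

On the height of the barrier, the forecaster reasoned that both transfers would run along short preorganised contacts. It expected little heavy-atom motion to be needed. It expected the loss of zero-point energy in the stretching modes to bring the barrier down further. It thought the free energy correction should change the barrier only slightly.

On the bonds, the forecaster reasoned that O10 would be a much stronger base than the delocalised pyridone anion. It expected O10 to pull H7 across early. It expected H7 to be largely on O10 at the saddle because the oxide would be the driving force. The forming bond should then be only moderately longer than a normal one. The forecaster pictured H4 as the proton in flight. It expected a strongly exergonic step and so an early transition state for this transfer. N4-H4 should then be only moderately stretched.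

Now the calculation. Gas-phase free energy (low modes after Grimme, 298 K, 1 atm) is meant, counted from the minimum at the start of the path; in that minimum the molecules lie together as one complex. The structures and energies were obtained with a neural network potential, OrbMol v2.

The step comes out with a 2.4 kcal/mol barrier. The blind forecast of 3.0 kcal/mol for the barrier lay 0.6 kcal/mol too high. One arrangement and conformer of the partners was followed, and a lower one is not ruled out.

Next, the geometry, beginning on the oxygen of the substrate. Here the computation finds an O10-H7 length of 1.15 Å at the transition state. The forecast of 1.15 Å for O10-H7 was right to the printed digit.

Bond orders are Wiberg values, from GFN2-xTB. For this same bond the numbers give a bond order of 0.50 for O10-H7 at the saddle point, and the product side has O10-H7 at 0.99 Å at the end of the path.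

Over on the pyridone nitrogen, the computed structures give N7-H7 measuring 1.05 Å at the start of the path, then N7-H7 measuring 1.35 Å at the saddle. The matching figure for this bond is a bond order of 0.36 for N7-H7.

The pyridone oxygen comes next, with H4-O8 at 1.51 Å at the saddle and a bond order of 0.18 for H4-O8. The product has H4-O8 measuring 1.00 Å at the path's product end. The ring bond to that oxygen stands at a bond order of 1.38 for O8-C3 at the transition state.

That leaves the nitrogen of the substrate. The optimised structure on the reactant side has N4-H4 measuring 1.04 Å at the start of the path. At the transition state the numbers are a bond order of 0.70 for N4-H4 in the transition structure and N4-H4 measuring 1.09 Å in the transition state. The forecast of 1.20 Å for N4-H4 lay 0.11 Å too long. The potential was trained to match ωB97M-V/def2-TZVPD. A fit to DFT on like steps lowered the energy of the saddle point by three tenths of a kcal/mol. Not drawn is a hydrogen bond at all three points, from a hydrogen on nitrogen of the substrate to O10.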